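`F/[CH:5]=[CH:8]/[CH:9]=[CH2:2].CC(=O)[C:3](C)=[CH2:6]`

Ring of six reacting atoms: C2, C9, C8, C5, C3, C6, then back to C2, and every bond that changes lies on it. Two bonds form, C2-C6 and C5-C3, and these close the ring. C2-C9 drops to a single bond, C8-C5 drops to a single bond, C6-C3 drops to a single bond, and C9-C8 rises to a double bond. The fluoro member will do as the drawing: `F/[CH:5]=[CH:8]/[CH:9]=[CH2:2].CC(=O)[C:3](C)=[CH2:6]>>CC(=O)[C@@:3]1(C)[C@@H:5](F)[CH:8]=[CH:9][CH2:2][CH2:6]1`. Its diene is `[CH2:2]=[CH:9]/[CH:8]=[CH:5]/F`, with the chain C5, C8, C9, C2. The other reactant is `[CH2:6]=[C:3](C)C(C)=O`, where C3 carries a methyl group and an acetyl group and C6 is a methylene end. This second molecule is common to all four members. The product, `CC(=O)[C@:3]1(C)[CH2:6][CH2:2][CH:9]=[CH:8][C@@H:5]1F`, has a ring of six carbons with one double bond, between C8 and C9, and C3 and C5 are neighbours there, each still bearing its groups.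

What differs is the group on C5, and C5 is itself a reacting atom, one end of the new bond C5-C3. The nitro member starts from `[CH2:2]=[CH:9]/[CH:8]=[CH:5]/[N+](=O)[O-]`, the bromo member from `[CH2:2]=[CH:9]/[CH:8]=[CH:5]/Br`, the chloro member from `[CH2:2]=[CH:9]/[CH:8]=[CH:5]/Cl`. Sorting by the atom attached to C5 gives two groups: the fluoro, bromo and chloro members have a single halogen atom there, and the nitro member has a nitrogen with a formal plus charge, bonded to two oxygens, one of them with a formal minus charge. In every member the new bond C5-C3 joins two carbons that both carry groups, and C2-C6 joins two methylene ends.

Open points: how high is the barrier in each member, and what else moves from member to member along with it?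

Unless something else is named, an energy here is an electronic energy at ωB97M-V/def2-TZVP on geometries from B3LYP-D3(BJ)/def2-SVP in the gas phase, and a barrier is counted from the separated molecules. The four members line up in rising order of the barrier in electronic energy above the separated molecules at ωB97M-V/def2-TZVP//B3LYP-D3(BJ)/def2-SVP in the gas phase: the nitro member, 15.5 kcal/mol; the chloro member, 17.5 kcal/mol, and the bromo member, 17.6 kcal/mol, and the fluoro member, 17.6 kcal/mol, about the same. Across them the calculation finds a range of 2.1 kcal/mol between the lowest and the highest value of the barrier in electronic energy above the separated molecules at ωB97M-V/def2-TZVP//B3LYP-D3(BJ)/def2-SVP in the gas phase in the series.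

One quantity at a time, then. Does the reaction energy move with the barrier? The ring products come out in rising order of the reaction energy in electronic energy between the separate, relaxed molecules of the two sides at ωB97M-V/def2-TZVP//B3LYP-D3(BJ)/def2-SVP in the gas phase: the bromo member, -45.1 kcal/mol, and the nitro member, -45.1 kcal/mol, and the fluoro member, -45.0 kcal/mol, and the chloro member, -44.2 kcal/mol, about the same.

Now the transition state itself. Charges are IAO charges and bond orders are Wiberg bond orders in the IAO basis, at B3LYP-D3(BJ)/def2-SVP. Which of the two new bonds has come further? C2-C6 has covered 46% of the way to its product bond order at the transition state of the fluoro member, while C5-C3 has covered 20% of the way to its product bond order. C2-C6 has covered 48% of the way to its product bond order at the transition state of the nitro member, and C5-C3 has covered 17% of the way to its product bond order. At the transition state of the bromo member, C5-C3 is less advanced than C2-C6, and C2-C6 is further along than C5-C3 at the transition state of the chloro member. As for the position on the path, the transition state is early in all four members.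

Charges next, beginning at the atom that holds the varied group. What does C5 carry at the transition state? In rising order of the charge on C5 at the transition state: the bromo member, -0.21 e; the chloro member, -0.15 e; the nitro member, -0.12 e; the fluoro member, 0.16 e. And C3, the other atom of the new bond C5-C3? In rising order of the charge on C3 at the transition state: the fluoro member, -0.05 e, and the bromo member, -0.04 e, and the chloro member, -0.04 e, about the same; the nitro member, 0.00 e.

That leaves the two methylene ends, C2 and C6, joined by the other new bond. What do they carry, member by member? The optimised structures have -0.25 e on C2 at the transition state of the fluoro member and -0.24 e on C6. Next come -0.22 e on C2 at the transition state of the nitro member and -0.24 e on C6. The calculation then has -0.24 e on C2 at the transition state of the bromo member and -0.23 e on C6. Beside these stand -0.24 e on C2 at the transition state of the chloro member and -0.24 e on C6.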